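Read the reaction from its left side: `c1c2c([CH:1]=[O:6])c(oc2c(O)cc1O)C.[CH:11](=[CH:5]\C)/[N:8]1CCC[C@H]1[C:2](=O)[OH:4]>>[OH:6][C@@H:1](c1c(oc2c1cc(cc2O)O)C)[C@@H:5](/[CH:11]=[N+:8]1\CCC[C@H]1[C:2]([O-:4])=O)C`. In the substrate, C1 is the aldehyde carbon, double-bonded to O6. It stands on a five-membered ring that holds an oxygen atom and carries a methyl group, and that ring is fused to a six-membered ring with two hydroxy groups. In the propanal proline enamine, C5 carries a methyl group and is double-bonded to C11, and C11 carries N8. N8 belongs to a five-membered ring. The ring carbon next to N8 carries the acid group, whose carbon is C2 and whose O4 holds H4.

Across the arrow, C1-C5 forms, O6-H4 forms and H4-O4 breaks. C11-C5 becomes single, N8-C11 rises to a double bond, and C1-O6 turns into a single bond. As drawn, the step is an addition of a proline enamine to an aldehyde.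

How high is the barrier of this step? Here barriers start from the separate molecules, in gas-phase electronic energy, except where stated. A neural network potential named OrbMol v2 yielded energies and geometries. The calculation gives the step a barrier of 5.0 kcal/mol, in electronic energy, above the separated molecules. The path began from one initial conformer.

What number stands there once the bare electronic energy gives way to free energy? In the treatment of low modes after Grimme, the entropy of each vibration lies between that of a harmonic oscillator and that of a free rotor, the softer vibrations coming closer to the rotor, while zero-point energy and enthalpy stay harmonic. On this footing this step has a barrier of 20.9 kcal/mol, in free energy (Grimme's treatment of low modes, 298 K, 1 atm), above the isolated molecules. Side by side, in free energy, the barrier from the isolated molecules stands 15.9 kcal/mol higher than in electronic energy.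

Two molecules react here, and that opens a further question: from where is the barrier counted? The other count gives a barrier of 16.2 kcal/mol, in electronic energy, above the complex of the two partners. Set beside each other, counting from the complex of both partners instead of the separate molecules puts 11.2 kcal/mol on the electronic barrier. The free-energy counterpart is a barrier of 17.6 kcal/mol, in free energy, above the complex of the two partners.

Where does the step lead? The product as drawn is one molecule with a positive charge on N8 and a negative charge on O4, and C1 carries a hydroxy group made of O6 and the former H4. This step has a 3.5 kcal/mol reaction energy, in electronic energy, between the two end minima (from the complex, not from the separate molecules). The potential approximates ωB97M-V in def2-TZVPD. The energy of the saddle point was lowered by three tenths of a kcal/mol, a correction fitted to DFT on related steps. The electronic energies contain no zero-point energy, while a hydrogen moves in this step.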